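Start at selenium in `C[Se@:4](=[O:5])[CH2:9][CH2:6]CC#N>>C[Se:4][OH:5].N#CC[CH:6]=[CH2:9]`: Se4 carries a methyl group, the oxygen O5 on a double bond, and the methylene carbon C9. C6, next to C9, carries H6 and a methylene arm that ends in the cyano group. The step drawn here, read from left to right, is a selenoxide syn elimination. On the left stands one molecule, the selenoxide `C[Se@:4](=[O:5])[CH2:9][CH2:6]CC#N`, an open chain with selenium at one end and the cyano group at the other. On the right stand two molecules. The selenium product, `C[Se:4][OH:5]`, has selenium bonded to the methyl group and to a hydroxyl group made up of O5 and the former H6. The other product, `[CH2:9]=[CH:6]CC#N`, is a terminal alkene: C9 is its methylene end, and C6 is the alkene carbon bearing the arm with the cyano group. New on the product side is H6-O5. Gone are H6-C6 and C9-Se4. C6-C9 rises to a double bond, and Se4-O5 drops to a single bond. Reaction energies are differences between the separate, relaxed molecules of the two sides; the comparison is of electronic energies in the gas phase; the two levels differ in how the energy is computed, not in the structures: the geometries are those of B3LYP-D3(BJ)/def2-SVP. This step's reaction energy is -1.9 kcal/mol at B3LYP/def2-SVP and 4.7 kcal/mol at B3LYP-D3(BJ)/def2-SVP, a shift of +6.6 kcal/mol; the two levels give the reaction energy opposite signs. In this class, with 99 steps counted, the same change of level shifts the reaction energy by +8.2 kcal/mol in the median, by +6.4 kcal/mol to +11.7 kcal/mol in eight of ten; among those counted, this step lies inside that span. With a further step of this class in hand, add 8.2 kcal/mol to the value at B3LYP/def2-SVP, and the result estimates that step's reaction energy at B3LYP-D3(BJ)/def2-SVP, usually to within 3.5 kcal/mol (how far that span reaches from its median); that margin is on the change of level alone. For this step the rule yields -1.9 kcal/mol plus 8.2 kcal/mol, that is 6.3 kcal/mol, where B3LYP-D3(BJ)/def2-SVP gives 4.7 kcal/mol; the two values lie 1.6 kcal/mol apart, inside the margin.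

How often such an estimate holds was counted on some computed cases of the class; for further cases it may hold less often.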